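`C[O:8]/[C:4]([C-:2]=[NH2+:1])=[CH:6]/C`

How does O8 get from C4 to C6 in `C[O:8]/[C:4]([C-:2]=[NH2+:1])=[CH:6]/C>>C[O:8][CH:6](C)[C:4]#[C:2][NH2:1]`, and how high is the way across?

Let us start at the reactant end of the path and read the structure as drawn. C4 carries the methoxy group through O8 and is doubly bonded to C6, and C6 bears a methyl group and one hydrogen. C4 is also joined to C2, and C2 is doubly bonded to N1, with a formal negative charge on C2 and a formal positive charge on N1.

Now read the other side of the arrow. O8 stands on C6, C4 and C2 are triply bonded, and N1 is an amino nitrogen with a single bond to C2. So C6-O8 is the new bond and O8-C4 is lost, while N1-C2 drops to a single bond and C6-C4 drops to a single bond. C4-C2 ends as a triple bond. That makes one bond formed, one broken and three whose order changes. At the transition state O8, C4 and C6 form a ring of three atoms, and a bond that changes lies outside that ring.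

For the numbers ahead, energies are given in electronic energy at B3LYP-D3(BJ)/def2-SVP in the gas phase, unless something else is named, and a barrier is counted from the minimum at the reactant end of the path. For the bonds, by bond order is meant the Wiberg bond order in the IAO basis.

Keep your eye on C6-O8 and O8-C4 from here on. Where does the transition state lie? The transition state lies at 43% of the stretch of the path in which the bonds change. Look at O8 and its two carbons at that saddle point: at 43% of the stretch of the path in which the bonds change the electronic energy at B3LYP-D3(BJ)/def2-SVP in the gas phase is 62.4 kcal/mol above the minimum at the reactant end of the path, with C6-O8 at 2.15 Å (bond order 0.32), O8-C4 at 2.03 Å (0.28). The climb comes out as a barrier of 62.4 kcal/mol in electronic energy above the minimum at the reactant end of the path at B3LYP-D3(BJ)/def2-SVP in the gas phase. Beside it stands a barrier of 69.8 kcal/mol in electronic energy above the minimum at the reactant end of the path at ωB97M-V/def2-TZVP//B3LYP-D3(BJ)/def2-SVP in the gas phase.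

How far have the bond changes come at that point? Judged by how far the bond changes have come at the transition state, 50% on average (under 40% early, over 60% late), the transition state is central; the per cent of the stretch says where it lies on the way, which is another measure.

Do C6-O8 and O8-C4 change together or one after the other? Along the path O8-C4 changes before C6-O8. For the timing, O8-C4 reaches half of its change at 27% of the stretch of the path in which the bonds change, and C6-O8 reaches half of its change at 61% of that stretch. The path runs in one stage.

Turn once more to O8, C4 and C6: at 99% of the stretch of the path in which the bonds change the electronic energy at B3LYP-D3(BJ)/def2-SVP in the gas phase is 28.2 kcal/mol above the minimum at the reactant end of the path, with C6-O8 at 1.62 Å (bond order 0.84), O8-C4 at 2.30 Å (0.03). Mind you, the point at 99% of that stretch is not the path's end: its energy stands 32.4 kcal/mol above the minimum at the product end of the path. The step as a whole has a -4.2 kcal/mol reaction energy in electronic energy between the minima at the two ends of the path at B3LYP-D3(BJ)/def2-SVP in the gas phase.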